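`C[N:8]([C:4](=O)O)[CH2:3]N`

Start with what sits on the reacting atoms. C3 carries an amino group and the hydrogen H3, and it is joined to N8. N8 carries a methyl group and is also joined to C4, which holds a carbonyl oxygen and a hydroxyl group. The reaction as drawn is `C[N:8]([C:4](=O)O)[CH2:3]N>>C/[N:8]=[CH:3]/N.O=[CH:4]O`. Reading the two sides, a new C4-H3 bond forms, while C3-H3 and N8-C4 both break. C3-N8 rises to a double bond. At the transition state the reacting atoms form a ring of four atoms.

What might a chemist make of that from the structures alone? The forecaster reasoned that no intermediate was plausible. It argued that C3 losing H3 on its own would give a very poor cation (a mistake, since that cation would be a resonance-stabilised amidinium ion), and that breaking N8-C4 on its own would give a very poor pair of charged fragments. It expected one stage through one transition state. The forecaster reasoned that H3 would have to bridge C3 and C4 with poor orbital overlap, so it expected a costly step. The forecaster expected H3 to move as a hydride and C3-H3 to stretch first, with C4-H3 forming only as H3 passed the midpoint. It reasoned that the four-atom ring would be reached only after the bonds had reorganised, so it expected the transition state near the middle of the path.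

Now for the calculation. Unless something else is named, an energy here is an electronic energy at B3LYP-D3(BJ)/def2-SVP in the gas phase, and a barrier is counted from the minimum at the reactant end of the path. Throughout, the bond orders are of Wiberg's kind, in the IAO basis and the charges are IAO charges. Watch H3 and its two carbons, C3 and C4, along with N8-C4: 3% into the stretch of the path in which the bonds change, the electronic energy at B3LYP-D3(BJ)/def2-SVP in the gas phase stands at 28.0 kcal/mol above the minimum at the reactant end of the path; C4-H3 is 2.01 Å long (bond order 0.01), C3-H3 is 1.13 Å long (0.90), N8-C4 is 1.43 Å long (1.02).

How many stages does the path have? The blind forecast that the path would run in one stage holds: the path runs in one stage.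

Where does the transition state lie? The transition state comes at 29% of the stretch of the path in which the bonds change. The blind forecast that the transition state would be central holds: judged by how far the bond changes have come, the transition state is central.

How high is it? The calculation gives a barrier in electronic energy above the minimum at the reactant end of the path at B3LYP-D3(BJ)/def2-SVP in the gas phase that comes to 79.9 kcal/mol. Right beside it stands a barrier in electronic energy above the minimum at the reactant end of the path at ωB97M-V/def2-TZVP//B3LYP-D3(BJ)/def2-SVP in the gas phase that comes to 81.8 kcal/mol. The blind forecast of 45.0 kcal/mol for the barrier in electronic energy above the minimum at the reactant end of the path at B3LYP-D3(BJ)/def2-SVP in the gas phase came out 34.9 kcal/mol too low.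

Do C3-H3 and C4-H3 change one after the other? The blind forecast that C3-H3 would change before C4-H3 along the path does not hold: along the path C3-H3 and C4-H3 change together. In detail, C3-H3 reaches half of its change at 23% of the stretch of the path in which the bonds change, and C4-H3 reaches half of its change at 26% of that stretch. For the remaining single bond, N8-C4 reaches half of its change at 44% of that stretch. At the transition state, C4-H3 is further along than N8-C4, and C3-H3 is further along than N8-C4 at the transition state.

Now look again at H3 and at N8-C4: 50% into the stretch of the path in which the bonds change, the electronic energy at B3LYP-D3(BJ)/def2-SVP in the gas phase stands at 60.7 kcal/mol above the minimum at the reactant end of the path; C4-H3 is 1.13 Å long (bond order 0.87), C3-H3 is 2.14 Å long (0.00), N8-C4 is 1.70 Å long (0.52). At 50% of that stretch the path is not yet at its end: the energy there lies 54.7 kcal/mol above the minimum at the product end of the path. The step as a whole shows a reaction energy in electronic energy between the minima at the two ends of the path at B3LYP-D3(BJ)/def2-SVP in the gas phase that comes to 6.0 kcal/mol.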